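`COC[Se:8]C.C[C:1](=[O:2])[O:6][OH:3]`

The selenide has Se8 flanked by a methyl group and a methoxymethyl group, with the ether oxygen one carbon away from selenium. In the peracid, O3 bears H3 and is bonded to O6, and O6 sits on C1, which also carries a methyl group and the carbonyl oxygen O2. The step as drawn is `COC[Se:8]C.C[C:1](=[O:2])[O:6][OH:3]>>COC[Se@@:8](C)=[O:3].C[C:1]([OH:2])=[O:6]`. As drawn, from left to right, this step is an oxidation of a selenide to the selenoxide by a peracid. In the drawing, Se8-O3 and H3-O2 form, O3-H3 and O3-O6 break, O6-C1 rises to a double bond and C1-O2 drops to a single bond.

The forecaster reasoned that the selenium lone pair should attack O3 along the axis of the weak O3-O6 bond. It pictured H3 moving over to O2 in the same event. Selenium should be a good nucleophile toward electrophilic oxygen, and the methoxy group should raise the barrier only slightly. The main cost was expected to lie in stretching the peroxide bond and bringing H3 within reach of O2. The forecaster concluded that the barrier should be low. It argued that a weak peroxide bond and an oxygen-hydrogen bond would give way to a strong selenium-oxygen double bond and a strong oxygen-hydrogen bond in the acid. The forecaster inferred that the reaction energy should be strongly negative.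

What follows is electronic energy at ωB97M-V/def2-TZVP on geometries from B3LYP-D3(BJ)/def2-SVP in the gas phase wherever nothing else is named, with each barrier counted from the separated molecules. The saddle point stands at a barrier in electronic energy above the separated molecules at ωB97M-V/def2-TZVP//B3LYP-D3(BJ)/def2-SVP in the gas phase that comes to 14.2 kcal/mol. The blind forecast of 13.0 kcal/mol for the barrier in electronic energy above the separated molecules at ωB97M-V/def2-TZVP//B3LYP-D3(BJ)/def2-SVP in the gas phase was 1.2 kcal/mol too low, which counts as a hit.

Zero-point vibration is the first correction, and it gives a barrier in electronic energy with zero-point energy above the separated molecules at ωB97M-V/def2-TZVP//B3LYP-D3(BJ)/def2-SVP in the gas phase that comes to 13.7 kcal/mol. Going from electronic energy to electronic energy with zero-point energy at B3LYP-D3(BJ)/def2-SVP in the gas phase moves the barrier, counted from the separated molecules, by 0.5 kcal/mol, which counts as about the same. Thermal terms then give a barrier in enthalpy above the separated molecules at ωB97M-V/def2-TZVP//B3LYP-D3(BJ)/def2-SVP in the gas phase that comes to 13.9 kcal/mol. Going from electronic energy to enthalpy at B3LYP-D3(BJ)/def2-SVP in the gas phase moves the barrier, counted from the separated molecules, by 0.3 kcal/mol, which counts as about the same.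

The free energy of activation is the difference in free energy between the transition state and the starting molecules, the quantity that enters the rate of a step. The harmonic treatment yields a barrier in free energy (harmonic, 1 atm) above the separated molecules at ωB97M-V/def2-TZVP//B3LYP-D3(BJ)/def2-SVP in the gas phase that comes to 24.1 kcal/mol. Going from electronic energy to free energy (harmonic, 1 atm) at B3LYP-D3(BJ)/def2-SVP in the gas phase raises the barrier, counted from the separated molecules, by 9.9 kcal/mol. The treatment of the low modes brings a barrier in free energy (low modes after Grimme, 1 atm) above the separated molecules at ωB97M-V/def2-TZVP//B3LYP-D3(BJ)/def2-SVP in the gas phase that comes to 25.8 kcal/mol. A change of standard state gives a barrier in free energy (harmonic, 1 M) above the separated molecules at ωB97M-V/def2-TZVP//B3LYP-D3(BJ)/def2-SVP in the gas phase that comes to 22.2 kcal/mol. Its counterpart for the low modes is a barrier in free energy (low modes after Grimme, 1 M) above the separated molecules at ωB97M-V/def2-TZVP//B3LYP-D3(BJ)/def2-SVP in the gas phase that comes to 23.9 kcal/mol.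

Beyond the saddle point lie the products. The path ends with a reaction energy of -39.9 kcal/mol in electronic energy between the minima at the two ends of the path at ωB97M-V/def2-TZVP//B3LYP-D3(BJ)/def2-SVP in the gas phase. The geometry method gives a reaction energy of -37.5 kcal/mol in electronic energy between the minima at the two ends of the path at B3LYP-D3(BJ)/def2-SVP in the gas phase. The separated molecules show a reaction energy of -27.8 kcal/mol in electronic energy between the separate, relaxed molecules of the two sides at ωB97M-V/def2-TZVP//B3LYP-D3(BJ)/def2-SVP in the gas phase. The blind forecast of -62.0 kcal/mol for the reaction energy in electronic energy between the separate, relaxed molecules of the two sides at ωB97M-V/def2-TZVP//B3LYP-D3(BJ)/def2-SVP in the gas phase was 34.2 kcal/mol too low.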